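At the reactant end of the path, before any bond has started to change, the two molecules are still intact and unconnected. The whole step, with its reacting atoms labelled, is `C[c:2]1[n:7][cH:1][cH:6][n:8][n:9]1.COC(=O)O[CH:4]=[CH2:10]>>COC(=O)O[C@@H:4]1[C@:2]2(C)[N:7]=[CH:1][C@@H:6]([N:8]=[N:9]2)[CH2:10]1`. As drawn, from left to right, this step is a Diels-Alder reaction of an azine with an alkene.

The azine is `C[c:2]1[n:7][cH:1][cH:6][n:8][n:9]1`, a methyl triazine: a six-membered ring of three carbons and three nitrogens. Going round the ring from the carbon that bears the methyl group, the atoms run C2, N7, C1, C6, N8, N9 and back to C2. C1 and C6 each carry one hydrogen, and N8 and N9 are bonded to each other. The alkene is `[CH2:10]=[CH:4]OC(=O)OC`, a vinyl carbonate, and C4 and C10 are its two alkene carbons.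

Now to what each reacting atom bears. C2 carries the methyl group and is bonded to two ring nitrogens, N7 and N9. C6 carries a hydrogen, and its ring neighbours are N8 and C1. C4 carries one hydrogen and the oxygen of the methyl carbonate group. C10 is a plain methylene end with two hydrogens.

Two bonds form, C2-C4 and C6-C10. The methyl-bearing carbon of the ring joins the oxygen-bearing carbon of the alkene, and the ring carbon C6 joins the methylene end. The other changes are changes of bond order. C4-C10 drops to a single bond. Inside the triazine ring, C2-N9, N8-C6, C2-N7 and C1-C6 drop to single bonds, while N9-N8 and N7-C1 rise to double bonds.

The product is `COC(=O)O[C@H:4]1[CH2:10][C@H:6]2[CH:1]=[N:7][C@:2]1(C)[N:9]=[N:8]2`, a bicycle with C2 and C6 as its bridgeheads. Three two-atom bridges run between them: N7 and C1, N9 and N8, C4 and C10. All three nitrogens are still in the molecule. The methyl group stands on C2 and the carbonate oxygen on C4, and these two carbons are now bonded to each other.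

At B3LYP-D3(BJ)/def2-SVP in the gas phase: electronic energies, counted from the complex of the two partners; a bond's progress is the share made of its change in Wiberg bond order between the path's two ends. 26.7 kcal/mol up to the saddle point, -2.9 kcal/mol from end to end of the path. At the saddle point C2-C4 measures 2.20 Å (bond order 0.36) and C6-C10 measures 2.01 Å (bond order 0.48). 45%: so far, on the mean, the two forming bonds have come at the saddle point; over 210 steps of the class, computed alike, the median is 42%, and the middle eight tenths run from 39% to 44%: this step lies at the upper edge of that span, within a point of its end. These steps split at their median reaction energy, -7.0 kcal/mol: the more downhill half has its saddle points at a median of 41%, the other half at 43%: in this class the bonds have come less far at the saddle points of the more downhill steps; this step is of the less downhill half. Beside two other classes computed alike, from the most downhill on, each with its median reaction energy and the median of how far the bonds have come at its saddle points: 405 steps of the kind a 1,3-dipolar cycloaddition of a sulfine (a thiocarbonyl oxide) to an alkyne: -57.5 kcal/mol, 30%; 90 steps of the kind a Wolff rearrangement: -23.2 kcal/mol, 40%; this step's own class, 210 steps: -7.0 kcal/mol, 42%. A next step of this step's class has 3 points to allow for around the class's median: eight of ten or more of its steps keep within that; less far the more downhill that next step is. For steps of this kind the more reliable ωB97M-V/def2-TZVP puts the reaction energy about 6 kcal/mol lower than B3LYP-D3(BJ)/def2-SVP does, which would make it about -9 kcal/mol for this step. At ωB97M-V/def2-TZVP the median reaction energy for this step's class would be about -13 kcal/mol in place of -7.0 kcal/mol. At ωB97M-V/def2-TZVP the median reaction energy for the 1,3-dipolar cycloaddition of a sulfine to an alkyne would be about -50 kcal/mol in place of -57.5 kcal/mol. At ωB97M-V/def2-TZVP the median reaction energy for the Wolff rearrangement would be about -33 kcal/mol in place of -23.2 kcal/mol.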